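Start at the reactant end of the path, where no bond has started to change and everything is still one bicyclic molecule: `C[C:5]1=[C:4](C=O)[C@@H:9]2[CH:10]=[CH:11][C@H:8]1[C:7](=O)[O:1]2>>O=[C:7]=[O:1].C[c:5]1[cH:8][cH:11][cH:10][cH:9][c:4]1C=O`.

The step drawn here, read from left to right, is a retro-Diels-Alder loss of carbon dioxide from the bicyclic adduct of a 2-pyrone and an alkyne.

What is the reactant? It is a bicyclic ester with two bridgehead carbons, C8 and C9, each carrying one hydrogen. Three bridges of two atoms run between them. In one, C5 and C4 are joined by a double bond. In another, C11 and C10 are joined by a double bond. The third is the ester bridge: C7 is bonded to C8 and carries the carbonyl oxygen, and O1 joins C7 to C9. Each pair of bridges closes a six-membered ring.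

What comes out at the other end? Two molecules. One is carbon dioxide, built from C7, O1 and the carbonyl oxygen that C7 already carried. The other is a benzene ring of the six carbons C5, C8, C11, C10, C9 and C4, with a methyl group on C5 and a formyl group on C4, neighbours in the ring.

Which bonds have to go? Two bonds break, C8-C7 and C9-O1, and these are the two links that tie the ester bridge to the bridgeheads. No bond forms between atoms that were apart.

What becomes of the bonds that stay? O1-C7 rises to a double bond in the carbon dioxide. C8-C11, C8-C5, C10-C9 and C9-C4 are drawn single in the reactant and gain double-bond character in the benzene ring. C11-C10 and C5-C4 are drawn double in the reactant and stand in that ring in the product.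

What does this reactant carry at and beside the reacting atoms? The methyl group sits on C5, which is bonded to C8. The formyl group sits on C4, which is bonded to C9. C10 and C11 carry hydrogen alone. The two breaking bonds therefore have different neighbours: C8-C7 has the methyl-bearing carbon C5 beside it, and C9-O1 has the formyl-bearing carbon C4. C8-C7 joins a bridgehead to the carbonyl carbon, and C9-O1 joins the other bridgehead to the ester oxygen.

How far a bond has come means the share that it has made of its change in Wiberg bond order between the path's two ends; energies are electronic, at B3LYP-D3(BJ)/def2-SVP, in the gas phase, counted from the minimum at the reactant end of the path. The barrier comes to 14.2 kcal/mol, the reaction energy to -50.8 kcal/mol. The saddle point has C8-C7 at 1.76 Å (bond order 0.63) and C9-O1 at 1.92 Å (bond order 0.45). At the saddle point the two breaking bonds have come 39% of their way on the mean; its class, 372 steps computed alike, has a median of 39%, with eight of ten from 36% to 41%: this step lies inside that span. Cut in two at their median reaction energy, -53.4 kcal/mol, these steps stand so: the more downhill half has its saddle points at a median of 39%, the other half at 39%: within a point of each other: in this class the two halves do not part; this step is of the less downhill half. Three classes computed alike, in the order of their median reaction energies, each with that median and with the median of how far the bonds have come at its saddle points: this step's own class, 372 steps: -53.4 kcal/mol, 39%; 237 steps of the kind a four-electron ring opening of a 2H-oxete: -27.4 kcal/mol, 49%; 72 steps of the kind a [3,3]-sigmatropic shift of an allylic azide (Winstein rearrangement): +3.5 kcal/mol, 52%. Over the steps of this step's class the bond in C8-C7's place is the further along at the saddle point in 0 of every 100, the one in C9-O1's place in 83; in 17 the two are level or no call can be made; in this step C9-O1 is the further along. Within 3 points of the median of this step's class: there lie eight of ten or more of its steps, and so much a next step of the class has to allow for.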